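First come the structures: `C(/c1[cH:7][cH:3][c:5](NC(c2c(Cl)cncc2Cl)=O)cc1)=C(/C(=O)O)NC(=O)c1cccnc1Cl.[CH3:9]>>Clc1c(cccn1)C(N/C(C(=O)O)=C/C1=CC=[C:5](NC(=O)c2c(cncc2Cl)Cl)[C@@H:3]([CH:7]1)[CH3:9])=O`.

The forecaster thought at once of what the ring should pay: the new bond should take away its aromatic character. A barrier should remain even in a step expected to be exothermic.

As drawn, the step is an addition of a small carbon radical to a ring carbon of a six-membered aromatic ring.

Which bonds change in the drawing? One bond forms, C3-C9. C3 keeps its hydrogen and gains the methyl group, and it sits between C5, which bears the amide nitrogen, and C7. C7-C3 and C3-C5 are bonds of the aromatic ring in the reactant, and in the product each falls to a single bond. The product is drawn with its unpaired electron on C7.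

How high should the barrier be? The forecaster judged the methyl radical small and nearly neutral in polarity, so it expected no strong polar acceleration. The forecaster reasoned that the unpaired electron would spread over C5, C7 and the ring carbon para to C3. The nitrogen on C5 should then help through its lone pair, though the acyl group should limit that donation. The alkenyl group was expected to give little direct help. The forecaster reasoned from an unsubstituted benzene ring, and it thought the estimate should come down slightly for the nitrogen and for attractive dispersion with this large substrate.

How long should the forming bond be at the saddle point? The forecaster argued that an exothermic step should have an early transition state. It expected the methyl group to stand far from the ring, with C3 only beginning to pyramidalize.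

Now the energies. For all of them, counting starts at the separated molecules, with gas-phase electronic energy. The neural network potential OrbMol v2 supplied the energies and coordinates.

What does the whole step release? The overall balance comes to a reaction energy of -17.6 kcal/mol between the isolated, relaxed molecules of the two sides.

And the barrier? The addition at C3 shows a 7.4 kcal/mol barrier. The blind guess of 7.5 kcal/mol for the barrier lies 0.1 kcal/mol over the calculated value. The barrier belongs to a single starting conformer.

What happens to the ring bonds beside C3? The calculation shows C7-C3 of length 1.38 Å at the start of the path and C3-C5 measuring 1.39 Å at the reactant end. Next comes C7-C3 measuring 1.41 Å at the saddle point, beside C3-C5 of length 1.42 Å at the transition state. Then stand C7-C3 measuring 1.50 Å in the path's last minimum, C3-C5 measuring 1.50 Å at the product end and C3-C9 measuring 1.55 Å at the product end.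

What remains is the forming bond at the saddle point. The computed structure shows C3-C9 measuring 2.19 Å at the saddle. The forecast of 2.28 Å for C3-C9 is 0.09 Å longer than the calculated value. The potential aims to copy ωB97M-V in def2-TZVPD. To match DFT on similar steps, the energy of the separated reactants was raised by four tenths of a kcal/mol.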